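`C[N+:9](C)([O-:6])[CH2:1][C:7]#[C:8]c1cccnc1`

The bonds to make and break here are C8-O6 and C1-N9, and you can read both off the drawing: `C[N+:9](C)([O-:6])[CH2:1][C:7]#[C:8]c1cccnc1>>C[N:9](C)[O:6][C:8](c1cccnc1)=[C:7]=[CH2:1]`. The step drawn here, read from left to right, is a [2,3] shift of propargylamine N-oxides to O-allenyl hydroxylamines.

What do you have on the left? An amine oxide: N9 carries two methyl groups, O6 and the methylene carbon C1, with a formal positive charge on N9 and a formal negative charge on O6. From C1 the chain runs to C7, and C7 is triple-bonded to C8. C8 bears a pyridine ring, attached through a ring carbon with one further ring carbon between it and the ring nitrogen. And on the right? A molecule with no formal charges, an allene whose three carbons are C1, C7 and C8, with C1 as its terminal methylene. Which bond is new? C8-O6 forms, and O6 now links C8 to N9. Which bond is gone? C1-N9 breaks, and N9 is left with its two methyl groups and O6. What happens along the chain? C7-C1 rises to a double bond, and C8-C7, a triple bond on the left, drops to a double bond.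

Both levels are run on one set of geometries, from B3LYP-D3(BJ)/def2-SVP; reaction energies are differences between the reactant and the product, each at its lowest located minimum; electronic energies in the gas phase are used throughout. This step's reaction energy is -20.1 kcal/mol at B3LYP/def2-SVP and -19.5 kcal/mol at B3LYP-D3(BJ)/def2-SVP; that is a shift of +0.6 kcal/mol. Among the 36 steps counted for this class, the shift has its median at +2.6 kcal/mol; +0.5 kcal/mol to +3.1 kcal/mol holds eight of ten; among those counted, this step lies inside that span. For a further step of this class, the reaction energy at B3LYP-D3(BJ)/def2-SVP is estimated as the one at B3LYP/def2-SVP plus 2.6 kcal/mol, give or take 2.1 kcal/mol, as far as that span reaches from the median; the margin is on the shift between the two levels alone, not on how accurate either level is; in this class the margin exceeds half of the median shift (2.1 kcal/mol against 2.6 kcal/mol): eight of ten counted steps shift the same way, by anything from +0.5 kcal/mol to +3.1 kcal/mol, so the rule gives the direction rather than the size. This step by the rule: -20.1 kcal/mol plus 2.6 kcal/mol comes to -17.5 kcal/mol; the calculation at B3LYP-D3(BJ)/def2-SVP has -19.5 kcal/mol; the difference, 2.0 kcal/mol, is inside the margin; the rule aside, only 0.6 kcal/mol separates the value at B3LYP/def2-SVP from the value at B3LYP-D3(BJ)/def2-SVP: the estimate lies further off than that. This step's reaction energy is better taken from ωB97M-V/def2-TZVP, which on the same geometries gives -13.4 kcal/mol.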